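A: The forecaster could see the drawn structures, `O(c1ccc(nc1)Cl)C[C@]1(C=CC[N:7]1CCC[CH2:4][Br:8])C>>C1[N+:7]2([CH2:4]CCC2)[C@](C=C1)(COc1ccc(nc1)Cl)C.[Br-:8]`, along with the bonds that change, the level and the medium. It could see no number of the calculation.

B: What does the drawing say?

A: As drawn, the step is a displacement of bromide by an amine of the same chain, which closes a ring.

B: Which atoms take part?

A: In the reactant N7 is a neutral ring nitrogen, and C4, the terminal carbon of its four-carbon chain, carries Br8. N7-C4 forms and C4-Br8 breaks. In the products N7 bears a formal positive charge and belongs to two rings, and Br8 stands apart as bromide.

B: What did the forecaster make of that?

A: It reasoned that two ions would have to develop in the gas phase, with only their mutual attraction to help.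

B: Was anything expected to ease the step?

A: The forecaster reasoned that bromide would leave readily from a primary carbon.

B: And the tether?

A: It expected some cost there, since the chain would have to bend to bring the lone pair in behind the carbon-bromine bond. It expected the entropy penalty to be small, with only a few chain rotations frozen. The forecaster concluded that the intramolecular arrangement would moderate the barrier.

B: What should the transition state look like, on that reasoning?

A: The forecaster pictured it as late and ion-pair-like. It expected a strongly stretched carbon-bromine bond and a fairly advanced nitrogen-carbon bond.

B: Let us have the calculation, with the balance of the step.

A: Behind both geometries and energies stands the neural network potential OrbMol v2. Gas-phase free energy (1 atm, 298 K, Grimme's treatment of low modes) is meant, measured from the reactant-side minimum. For the step the calculation gives a 9.5 kcal/mol reaction energy, from one end of the path to the other, where the products stay together as an ion pair.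

B: What is the barrier?

A: The computed step has a barrier of 27.2 kcal/mol. The blind forecast of 25.0 kcal/mol for the barrier came out 2.2 kcal/mol too low. The barrier rests on one initial conformer.

B: And the two bonds at the transition state?

A: The bond orders are Wiberg values, computed with GFN2-xTB. The saddle point carries a bond order of 0.32 for N7-C4 in the transition state and a bond order of 0.57 for C4-Br8. By these bond orders, the transition state lies earlier than the late one that the forecaster pictured.

B: Now the distances, with C4-Br8.

A: The optimised structures have C4-Br8 of length 1.95 Å at the reactant end and C4-Br8 at 2.47 Å in the transition structure. The guess of 2.55 Å for C4-Br8 proved 0.08 Å too long.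

B: What of N7-C4?

A: The calculation places N7-C4 at 1.52 Å at the product end, and the saddle point has N7-C4 of length 2.04 Å at the transition state. The forecast of 2.08 Å for N7-C4 proved 0.04 Å too long. The potential imitates ωB97M-V with def2-TZVPD. The uphill reaction energy belongs to the gas phase. A polar solvent stabilises the ammonium and bromide ions, and there such a ring closure runs downhill.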